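How do I read these two computed steps laid end to end: which bonds change in each, what does each saddle point look like, and how high does each one stand?

Let us begin with the drawing of the first molecule, `[H]/N=C(\C)N1OC1C`, before anything changes. With labels on the atoms that will matter it is written `[H]/[N:2]=[C:1](\C)[N:8]1O[CH:7]1[CH3:3]`. It holds a three-membered ring made of a nitrogen, an oxygen and a carbon. The ring nitrogen is N8 and the ring carbon is C7. C7 carries a hydrogen and a methyl group whose carbon is C3, and H3 is one of the hydrogens on C3. Outside the ring, N8 is bonded to C1. C1 bears a methyl group of its own and a double bond to N2, and N2 carries one hydrogen.

An atom keeps its label through the whole chain. Among like atoms of a molecule, which one carries a label on is our convention, no finding. From the first structure to the last, by the labels: N2-H3 and C1-C3 are there at the end and were not at the start; C3-H3 was there at the start and is not at the end; C7-N8 breaks and forms again on the way.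

That leaves the questions to put to each step in turn. Which bonds change in it, and what molecule does that give? How far has each bond come at the saddle point? How high is the barrier?

Take the first step. Count along the drawn bonds of the reactant from H3, and the atoms met are C3, C7, N8, C1 and then N2. In step 1 N2-H3 forms and C3-H3 and C7-N8 break. The molecule this gives is `C=CO/N=C(\C)N`, with labels `C/[C:1](=[N:8]\O[CH:7]=[CH2:3])[NH2:2]`. Read the drawing atom by atom. The three-membered ring has opened. N8 keeps its bond to the oxygen, the oxygen keeps its bond to C7, and these three atoms now lie in an open chain. The former H3 sits on N2, which is now an amino nitrogen with two hydrogens. C1-N2 drops to a single bond. C1-N8 rises to a double bond. C7-C3 rises to a double bond, and C3 is now a terminal methylene carbon with two hydrogens.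

What does the saddle point look like? The reacting atoms form a ring of six atoms there: H3, C3, C7, N8, C1 and N2. The optimised geometry has 1.75 Å for C3-H3 and 1.56 Å for C7-N8 and 1.13 Å for N2-H3 at the saddle point of step 1. How far has each bond changed in this one picture? A word on the measures comes in here: charges are IAO charges and bond orders are Wiberg bond orders in the IAO basis, at B3LYP-D3(BJ)/def2-SVP on the data set's geometries. For the three bonds that form or break the calculation finds a bond order of 0.24 for C3-H3 at the saddle point of step 1, a bond order of 0.71 for C7-N8 and a bond order of 0.65 for N2-H3. The three bonds that change only their order show a bond order of 1.46 for C1-N2, a bond order of 1.28 for C1-N8 and a bond order of 1.31 for C7-C3.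

Now to the energies. A barrier counts from the molecule before its step, optimised on its own, and stands, like every energy here, at B3LYP-D3/TZVP in the gas phase; all are electronic energies, without zero-point or thermal corrections. The energies are the RGD1 data set's own, at B3LYP-D3/TZVP; the set tied each saddle point to its reaction by a trained classifier and reports no path followed from any of them at a DFT level; bond orders and charges are ours, at B3LYP-D3(BJ)/def2-SVP on its geometries. The data set lists step 1 in the opposite direction: there the side told here as the reactant is listed as the product, and the barrier told here is counted from the data set's own energies of the saddle point and of that side. Computed in this way, the step has a barrier of 46.6 kcal/mol for step 1. It comes with a reaction energy of -13.8 kcal/mol for step 1.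

The second step takes the open-chain molecule as its reactant. In that drawing C3 is the methylene carbon of the vinyl group and C7 is its neighbour, bonded to the oxygen. On the other side of the oxygen stands N8, doubly bonded to C1, and C1 bears a methyl group and the amino nitrogen N2. Which of these atoms become bonded? In step 2 C1-C3 and C7-N8 form. The product is `CC1(N)CC2ON21`, with labels `C[C:1]1([NH2:2])[N:8]2O[CH:7]2[CH2:3]1`. Two rings have closed in this drawing. One is a four-membered ring, the other a three-membered ring, and they share one bond. The former holds C1, C3, C7 and N8; the latter holds N8, the oxygen and C7. C7-C3 drops to a single bond. C1-N8 drops to a single bond. C1 is now a carbon with four single bonds: to its methyl group, to N2, to N8 and to C3.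

At the saddle point the reacting atoms form a ring of four atoms: C1, C3, C7 and N8. The computed geometry shows 2.24 Å for C1-C3 and 1.77 Å for C7-N8 at the saddle point of step 2. The two forming bonds have a bond order of 0.30 for C1-C3 and a bond order of 0.45 for C7-N8. The other two bonds of this ring have a bond order of 1.26 for C7-C3 and a bond order of 1.06 for C1-N8. How high is this one? The step has a barrier of 77.9 kcal/mol for step 2. The calculation assigns it a reaction energy of 26.1 kcal/mol for step 2. From the bicyclic product there is a reverse barrier of 51.8 kcal/mol for step 2.

With the third structure reached, the two steps can be set on one scale. Each step is an entry of its own in the data set; we have joined them: one entry's product is the next entry's reactant, and its energies in the two entries agree within 0.05 kcal/mol. Whether a molecule would take this road, the numbers do not say.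

The first group of numbers is about the sides: where each one lies, and what stands on either hand of the middle molecule. On the common scale the calculation has the product of step 1 lying 13.8 kcal/mol below the starting molecule. From the product of step 1 the way back is lower than the way on: 60.3 kcal/mol back over step 1's saddle point, 77.9 kcal/mol on over step 2's. This chain ends 12.3 kcal/mol above the starting molecule.

The second group is about the saddle points and the rises up to them. Step 2 has the largest barrier, 77.9 kcal/mol, which is also the largest rise to any later saddle point: judged by electronic energy, it is the slowest step of this chain. The highest point of this chain is the saddle point of step 2, 64.1 kcal/mol above the starting molecule. The saddle point of step 2 lies 64.1 kcal/mol above the starting molecule: the product of step 1 lies 13.8 kcal/mol below the starting molecule, and step 2's barrier of 77.9 kcal/mol comes on top of that.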